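Question: in `O=[C:1]=[N:6]CO.C=[CH:5]C>>C=[C:5](C)[C:1](=O)[NH:6]CO`, C1-C5 and N6-H5 have to be made and C5-H5 has to be broken; how far apart do the barrier's values lie between two kinds of calculation, and what is to be allowed for on a next step with these bond changes?

A carbon-carbon bond forms, a hydrogen-nitrogen bond forms, a carbon-hydrogen bond breaks and a carbon-nitrogen double bond becomes a single bond: this step and the other members of its class, steps that start from two molecules, taken from a public data set and computed anew, share this pattern of bonds. The sorting looks at the changing bonds and at which of them share an atom, at nothing beyond in the molecules; the members hold up to 10 non-hydrogen atoms.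

The isocyanate `O=[C:1]=[N:6]CO` has C1 as its central carbon, double-bonded to oxygen on one side and to N6 on the other, and N6 carries a hydroxymethyl group. Neither C1 nor N6 bears a hydrogen in the isocyanate. Propene, `C=[CH:5]C`, reacts at C5, its inner alkene carbon, which bears H5, the methyl group and the double bond to the methylene end. C5 gives up H5 to N6 and takes C1 in its place, and N6-C1 drops to a single bond. At the saddle point C1, C5, H5 and N6 form a ring of four atoms. The product is an amide: C1 now bears C5 as a new carbon neighbour, N6 bears the former H5 as its new hydrogen, and C5 remains an alkene carbon with C1 where H5 stood.

Gas phase, electronic energies, barriers from the separated molecules; the geometries come from B3LYP-D3(BJ)/def2-SVP. From B3LYP-D3(BJ)/def2-SVP to ωB97M-V/def2-TZVP this step's barrier goes from 54.2 kcal/mol to 58.1 kcal/mol: by +3.9 kcal/mol. For that change the class's median is +3.7 kcal/mol over 76 steps computed alike; eight of ten lie between +1.5 kcal/mol and +6.8 kcal/mol; this step lies inside that span. In eight of ten or more of these steps the class's median, added to the barrier at B3LYP-D3(BJ)/def2-SVP, gave the barrier at ωB97M-V/def2-TZVP to within 3.1 kcal/mol: on a next step of the class computed alike allow for that much. With nothing added this step's barriers at B3LYP-D3(BJ)/def2-SVP and at ωB97M-V/def2-TZVP lie 3.9 kcal/mol apart; the sum with the median, 57.9 kcal/mol, is 0.2 kcal/mol off, within the allowance. The 76 steps counted include this step.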